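A: Look at `N[C:3](=O)[CH2:4][NH:6][CH:7]=O>>N[C:3](=O)[NH:6][CH2:4][CH:7]=O`. The forecaster pictured a swap of two groups across a tiny framework.

B: Which atoms take part?

A: In the reactant N6 stands between C4 and C7, and C4 is joined to C3, which carries the amino group and a carbonyl oxygen. In the product N6 stands between C3 and C4, and C4 is joined to C7. C4-C7 and N6-C3 form, while C4-C3 and N6-C7 break. The reacting atoms C3, C4, N6 and C7 make a ring of four atoms at the transition state.

B: What cost did that suggest?

A: The forecaster reasoned that orbital symmetry would disfavour a concerted exchange of two sigma bonds through four centres. It thought that squeezing these atoms into a ring would add to the bill.

B: Any help from the carbonyl groups?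

A: The forecaster judged that neither carbonyl could stabilise the array, and it argued that the amino group on C3 would be too remote to take part, a mistaken premise, since that group is bonded directly to a reacting carbon and conjugated with its carbonyl. It concluded that the barrier would lie above anything typical of a polar addition or a proton transfer.

B: And the geometry it pictured?

A: It expected the exchange to be close to thermoneutral, so the transition state should be central and roughly symmetric. The forecaster assumed that N6-C7 would stretch and that C4-C7 would reach a similar length, slightly longer because partial carbon-carbon bonds should run longer than carbon-nitrogen ones.

B: Now the calculation. What sits at the saddle point?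

A: The optimised structure has a single imaginary frequency of 531i cm-1. It also has C4-C7 at 2.46 Å at the transition state. The forecast of 2.05 Å for C4-C7 was 0.41 Å too short. Next to that stands C4-C7 at 1.52 Å at the product end of the path.

B: And N6-C7?

A: Its path has N6-C7 at 1.35 Å at the reactant end of the path and then N6-C7 at 1.45 Å at the transition state. The forecast of 1.95 Å for N6-C7 was 0.50 Å too long.

B: The remaining two bonds?

A: The other forming bond has N6-C3 at 1.55 Å, next to N6-C3 at 1.39 Å at the product end of the path. The other breaking bond has C4-C3 at 1.54 Å at the reactant end of the path and then C4-C3 at 1.96 Å at the transition state.

B: How high does all this stand?

A: The level is ωB97M-V/def2-TZVP//B3LYP-D3(BJ)/def2-SVP in the gas phase and the energies are given in electronic energy, unless something else is named; a barrier is counted from the minimum at the reactant end of the path. The calculation gives a barrier in electronic energy above the minimum at the reactant end of the path at ωB97M-V/def2-TZVP//B3LYP-D3(BJ)/def2-SVP in the gas phase that comes to 93.7 kcal/mol. The blind forecast of 75.0 kcal/mol for the barrier in electronic energy above the minimum at the reactant end of the path at ωB97M-V/def2-TZVP//B3LYP-D3(BJ)/def2-SVP in the gas phase was 18.7 kcal/mol too low.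

B: And the exchange as a whole?

A: It carries a reaction energy in electronic energy between the minima at the two ends of the path at ωB97M-V/def2-TZVP//B3LYP-D3(BJ)/def2-SVP in the gas phase that comes to 11.7 kcal/mol. At this level and between these minima, the exchange is more uphill than the forecaster's guess of close to thermoneutral.

B: What moves in the imaginary mode?

A: C4-C3 makes up 87% of the stretching of the four forming and breaking bonds in the imaginary mode, and N6-C3 makes up 10% of the stretching of the four forming and breaking bonds in the imaginary mode.

B: Now the look of the transition state.

A: The charges are IAO charges and the bond orders are of Wiberg's kind, in the IAO basis, at B3LYP-D3(BJ)/def2-SVP. The forming pair shows C4-C7 with a bond order of 0.11 at the transition state and N6-C3 with a bond order of 0.71. The breaking pair shows C4-C3 with a bond order of 0.40 and N6-C7 with a bond order of 0.93.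

B: What do the atoms carry?

A: The charges set C4 with a charge of -0.20 e at the reactant end of the path beside C4 with a charge of -0.44 e at the transition state. For the nitrogen they set N6 with a charge of -0.31 e at the reactant end of the path beside N6 with a charge of -0.19 e at the transition state.

B: How far has each bond come?

A: C4-C7 stands at 11% of its change in bond order, and N6-C3 stands at 64% of its change in bond order. C4-C3 stands at 57% of its change in bond order, and N6-C7 stands at 28% of its change in bond order. Along the path C4-C3 changes before C4-C7. The path runs in two stages through a single transition state, with no minimum between them.

B: And over all four bonds?

A: On average the four forming and breaking bonds stand at 40% of their change in bond order at the transition state, with a synchronicity of 0.66 at the transition state. The blind forecast that the transition state would be central holds: the transition state is central.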